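The forecaster thought at once of two things, the ring nitrogen of one molecule and the oxygen-oxygen link of the other. The step as drawn is `c1ccc(-c2cccc[n:7]2)cc1.C[C:4](=[O:3])[O:1][OH:5]>>c1ccc(-c2cccc[n+:7]2[O-:5])cc1.C[C:4]([OH:3])=[O:1]`. As drawn, from left to right, this step is an oxidation of a pyridine at nitrogen to its N-oxide by a peracid. Partner A is `c1ccc(-c2cccc[n:7]2)cc1`, which bears N7, and partner B is `C[C:4](=[O:3])[O:1][OH:5]`, which bears O1, O3, C4, O5 and H5.

Read the structures. In partner A a phenyl ring is bonded to the carbon next to N7. In partner B, O5 carries H5 and is bonded to O1. O1 is bonded to C4, and C4 carries a methyl group and a double bond to O3. On the product side O5 is bonded to N7 and carries the negative formal charge, while N7 carries the positive one. The former H5 is bonded to O3 there, and C4 has its double bond to O1. Two bonds form, N7-O5 and H5-O3, and two break, O5-H5 and O5-O1.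

The forecaster reasoned that the lone pair on N7 would push into the antibonding orbital of the O5-O1 link. It thought the acyl group beyond O1 would make O5 electrophilic. The forecaster judged N7 a moderate nucleophile, since the lone pair would sit in an orbital with more s character and the ring would be electron-poor. It expected less from N7 than from an aliphatic amine. The forecaster thought the phenyl group on the neighbouring carbon would donate only weakly. It expected that group to do little to raise the nucleophilicity of N7. The forecaster expected a barrier somewhat above that of a simple tertiary amine.

For the geometry, the forecaster pictured H5 sliding from O5 to O3 during the same move. It expected N7-O5 to be still long at the transition state. It expected O5-O1 to be clearly stretched past its normal peroxide length. The forecaster concluded that the transition state would be central, with the proton partly moved and both heavy-atom bonds midway between their end values.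

Now to the calculation, starting with the two molecules apart. Partner A offers the HOMO of partner A at -6.4 eV at B3LYP-D3(BJ)/def2-SVP, and partner B offers the LUMO of partner B at -0.4 eV at B3LYP-D3(BJ)/def2-SVP. The gap from the HOMO of partner B to the LUMO of partner A at B3LYP-D3(BJ)/def2-SVP, 6.4 eV, is larger than the gap from the HOMO of partner A to the LUMO of partner B at B3LYP-D3(BJ)/def2-SVP, 6.0 eV.

The next question is how high the climb is from the separate molecules to the transition state. Here the level is ωB97M-V/def2-TZVP//B3LYP-D3(BJ)/def2-SVP in the gas phase, energies are told in electronic energy and a barrier is measured from the separated molecules, save where something else is named. The calculation arrives at a barrier that comes to 22.5 kcal/mol in electronic energy above the separated molecules at ωB97M-V/def2-TZVP//B3LYP-D3(BJ)/def2-SVP in the gas phase. The blind forecast of 19.0 kcal/mol for the barrier in electronic energy above the separated molecules at ωB97M-V/def2-TZVP//B3LYP-D3(BJ)/def2-SVP in the gas phase turned out 3.5 kcal/mol too low. For the step as a whole there is a reaction energy of -19.8 kcal/mol in electronic energy between the separate, relaxed molecules of the two sides at ωB97M-V/def2-TZVP//B3LYP-D3(BJ)/def2-SVP in the gas phase.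

Now the transition state itself, beginning with the new bond to nitrogen. The optimised structure has an N7-O5 distance of 1.81 Å at the transition state. The forecast of 1.95 Å for N7-O5 turned out 0.14 Å too long, which counts as a hit. The peroxide link starts with an O5-O1 distance of 1.43 Å at the reactant end of the path and arrives at an O5-O1 distance of 1.91 Å at the transition state. The forecast of 1.85 Å for O5-O1 turned out 0.06 Å too short, which counts as a hit. For the proton, O5-H5 at the transition state, 1.02 Å, is shorter than H5-O3, 1.58 Å.

How far has each bond come? The bond orders are of Wiberg's kind, in the IAO basis and the charges are IAO charges, at B3LYP-D3(BJ)/def2-SVP. The path opens with N7 with a charge of -0.25 e at the reactant end of the path and arrives at N7 with a charge of -0.04 e at the transition state. On the acid side it opens with O1 with a charge of -0.18 e at the reactant end of the path and arrives at O1 with a charge of -0.41 e at the transition state. The structure at the saddle has an N7-O5 bond order of 0.50 and an O5-O1 bond order of 0.43. Around the proton stand an O5-H5 bond order of 0.68 and an H5-O3 bond order of 0.18. Within the acid fragment there are an O1-C4 bond order of 1.38 and a C4-O3 bond order of 1.53. N7-O5 has covered 39% of the way to its product bond order, and O5-O1 has covered 56% of the way to its product bond order. H5-O3 has covered 24% of the way to its product bond order, and O5-H5 has covered 6% of the way to its product bond order. The path has a single stage. On average the four forming and breaking bonds stand at 31% of their change in bond order at the transition state, with a synchronicity of 0.66 at the transition state. The blind forecast that the transition state would be central does not hold: the transition state is early.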